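The five-membered ring of `N#C[c:5]1[cH:7][cH:2]o[cH:8]1` holds one oxygen atom, flanked by C2 and C8. C8 is bonded to C5, the carbon that bears the cyano group, while C2 is bonded to C7, which carries only hydrogen. The partner `O=[N+]([O-])[CH:3]=[CH2:4]` has a double bond between C3, which bears the nitro group, and C4, a plain methylene end. Two carbon-carbon bonds join the partners, and each runs from one of the two carbons next to the ring oxygen to one of the two alkene carbons. The fork lies in the pairing. On the two meta paths C2-C4 forms and C8-C3 forms, so the nitro-bearing carbon ends up next to the carbon that adjoins the cyano-bearing C5, as in `N#C[c:5]1[cH:7][cH:2]o[cH:8]1.O=[N+]([O-])[CH:3]=[CH2:4]>>N#C[C:5]1=[CH:7][C@@H:2]2O[C@H:8]1[C@H:3]([N+](=O)[O-])[CH2:4]2`. On the two para paths C2-C3 forms and C8-C4 forms, and the methylene end goes to C8, as in `N#C[c:5]1[cH:7][cH:2]o[cH:8]1.O=[N+]([O-])[CH:3]=[CH2:4]>>N#C[C:5]1=[CH:7][C@H:2]2O[C@@H:8]1[CH2:4][C@H:3]2[N+](=O)[O-]`. In every case C7-C5 rises to a double bond and C4-C3 drops to a single bond, and the reacting atoms form a ring of six at the transition state. Each pairing comes in an endo and an exo version, which differ in the configuration at C3 relative to the bridgeheads: `N#CC1=C[C@H]2C[C@@H]([N+](=O)[O-])[C@@H]1O2` for endo meta, `N#CC1=C[C@H]2C[C@H]([N+](=O)[O-])[C@@H]1O2` for exo meta, `N#CC1=C[C@@H]2O[C@H]1C[C@H]2[N+](=O)[O-]` for exo para and `N#CC1=C[C@H]2O[C@@H]1C[C@H]2[N+](=O)[O-]` for endo para. Three questions are open. How evenly do the two new bonds close on each path? How far along does each transition state lie? How high is each barrier from the common starting point?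

The geometries come first. For the endo meta path the optimised saddle point has 1.99 Å for C2-C4 and 2.27 Å for C8-C3 at the transition state of the endo meta path. Its exo counterpart shows 2.04 Å for C2-C4 and 2.19 Å for C8-C3 at the transition state of the exo meta path. With the pairing switched, C2-C3 at the transition state of the exo para path, 2.37 Å, is longer than C8-C4, 1.93 Å. In the endo version of that pairing, C8-C4 at the transition state of the endo para path, 1.91 Å, is shorter than C2-C3, 2.43 Å. Distances alone do not say how far a bond has changed, and for that purpose by bond order is meant the Wiberg bond order in the IAO basis, at B3LYP-D3(BJ)/def2-SVP. On this measure, C8-C4 is further along than C2-C3 at the transition state of the exo para path, and at the transition state of the endo para path, C8-C4 is further along than C2-C3. The evenness of bond formation is condensed into one index, given in rising order of the synchronicity at the transition state: the endo para path, 0.66, and the exo para path, 0.69, about the same; the endo meta path, 0.81; the exo meta path, 0.87. As to overall progress, on average the two forming bonds stand at 45% of their change in bond order at the transition state of the endo meta path, and on average the two forming bonds stand at 43% of their change in bond order at the transition state of the endo para path. In the calculation, the transition state is central in all four paths.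

The energies can now be taken up, and what follows is electronic energy at ωB97M-V/def2-TZVP on geometries from B3LYP-D3(BJ)/def2-SVP in the gas phase wherever nothing else is named, with each barrier counted from the separated molecules. The endo meta path has a barrier of 18.5 kcal/mol in electronic energy above the separated molecules at ωB97M-V/def2-TZVP//B3LYP-D3(BJ)/def2-SVP in the gas phase on the endo meta path. The exo meta path comes to a barrier of 19.3 kcal/mol in electronic energy above the separated molecules at ωB97M-V/def2-TZVP//B3LYP-D3(BJ)/def2-SVP in the gas phase on the exo meta path. The exo para path shows a barrier of 18.8 kcal/mol in electronic energy above the separated molecules at ωB97M-V/def2-TZVP//B3LYP-D3(BJ)/def2-SVP in the gas phase on the exo para path. For the endo para path the computed value is a barrier of 17.6 kcal/mol in electronic energy above the separated molecules at ωB97M-V/def2-TZVP//B3LYP-D3(BJ)/def2-SVP in the gas phase on the endo para path. Across the four, the calculation finds a range of 1.7 kcal/mol between the lowest and the highest value of the barrier in electronic energy above the separated molecules at ωB97M-V/def2-TZVP//B3LYP-D3(BJ)/def2-SVP in the gas phase in the series. Within the para pairing, going from the exo para path to the endo para path lowers the barrier in electronic energy above the separated molecules at ωB97M-V/def2-TZVP//B3LYP-D3(BJ)/def2-SVP in the gas phase by 1.2 kcal/mol, from 18.8 kcal/mol to 17.6 kcal/mol. Do the four products differ in energy? The values stand in rising order of the reaction energy in electronic energy between the separate, relaxed molecules of the two sides at ωB97M-V/def2-TZVP//B3LYP-D3(BJ)/def2-SVP in the gas phase: the exo para path, -15.6 kcal/mol, and the endo para path, -15.5 kcal/mol, and the exo meta path, -15.3 kcal/mol, and the endo meta path, -15.0 kcal/mol, about the same. What remains is the comparison of the two endo paths: the barrier in electronic energy above the separated molecules at ωB97M-V/def2-TZVP//B3LYP-D3(BJ)/def2-SVP in the gas phase of the endo meta path and that of the endo para path lie 0.9 kcal/mol apart, which counts as about the same. On the verdict, the endo para path and the endo meta path lie too close to name a winner.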